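Start with the groups in `CC[C:9]#[N+:6][O-:4].CC[CH:2]=[S:8]>>CC[C:9]1=[N:6][O:4][C@H:2](CC)[S:8]1`: an ethyl group sits on C9 and another on C2, which also carries one hydrogen. Each ethyl group therefore stands directly on a carbon that takes a new bond, and both stay in place through the step. Partner A is `CC[C:9]#[N+:6][O-:4]`, which bears O4, N6 and C9, and partner B is `CC[CH:2]=[S:8]`, which bears C2 and S8. The step drawn here, read from left to right, is a 1,3-dipolar cycloaddition of a nitrile oxide to a thiocarbonyl group.

Now the bookkeeping from the drawing. Two bonds form, C9-S8 and O4-C2. Nothing drawn breaks outright. S8-C2 drops to a single bond. C9-N6 is drawn triple on the left and double on the right, and N6-O4 is drawn single on both sides. The formal plus on N6 and the formal minus on O4 are gone on the right. The product is a five-membered ring running C9, N6, O4, C2, S8, and C2 is a stereocentre as drawn.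

Open points for later me: how long are the two new contacts at the saddle point, how far has each new bond come, what happens to the old bonds, which partner gives electrons, and what does the bending cost?

Contacts: the optimised saddle point has lengths of 2.48 Å for C9-S8 and 2.31 Å for O4-C2 at the transition state. The finished ring then has a C9-S8 distance of 1.78 Å at the product end of the path and an O4-C2 distance of 1.43 Å.

Progress next, and a note on terms: the bond orders are of Wiberg's kind, in the IAO basis and the charges are IAO charges, at B3LYP-D3(BJ)/def2-SVP. The bond order of C9-S8 at the transition state, 0.25, and that of O4-C2, 0.23, are about the same, and on average the two forming bonds stand at 24% of their change in bond order at the transition state. C9-S8 and O4-C2 are about equally far along at the transition state, with a synchronicity of 0.99 at the transition state. This is an early transition state, and along the path the bonds change in one stage.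

What about the old bonds? The same structure has a bond order of 2.19 for C9-N6 at the transition state, a bond order of 1.64 for S8-C2 and a bond order of 1.38 for N6-O4.

Which way does charge go? Partner A has given up 0.06 e of charge at the transition state, and partner B has taken up 0.06 e of charge at the transition state.

Energies from here on: the level is ωB97M-V/def2-TZVP//B3LYP-D3(BJ)/def2-SVP in the gas phase, the energies are given in free energy (low modes after Grimme, 1 atm) and a barrier is counted from the separated molecules, unless something else is named. What does the bending cost for each partner? The electronic distortion energy of partner B at B3LYP-D3(BJ)/def2-SVP in the gas phase, 2.9 kcal/mol, is smaller than that of partner A, 11.9 kcal/mol. Between the bent partners the calculation finds an electronic interaction energy of -16.5 kcal/mol between the two distorted partners at the transition state at B3LYP-D3(BJ)/def2-SVP in the gas phase.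

How high is the climb? The computed answer is a 15.6 kcal/mol barrier in free energy (low modes after Grimme, 1 atm) above the separated molecules at ωB97M-V/def2-TZVP//B3LYP-D3(BJ)/def2-SVP in the gas phase.

And where does the step end? It closes with a reaction energy that comes to -32.4 kcal/mol in free energy (low modes after Grimme, 1 atm) between the separate, relaxed molecules of the two sides at ωB97M-V/def2-TZVP//B3LYP-D3(BJ)/def2-SVP in the gas phase.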